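How high is the barrier of this step, and does the answer depend on which kind of energy I quote?

Good question, and we start with the drawing: `COC[CH2:1][C:5](C)(C)[Se@@:4](C)=[O:9]>>COC[CH:1]=[C:5](C)C.C[Se:4][OH:9]`. C5 carries two methyl groups and the selenium Se4, and Se4 carries a methyl group of its own and the oxygen O9, drawn double. Right next to C5 stands C1, a methylene carbon holding H1 and a methoxymethyl group.

The step drawn here, read from left to right, is a selenoxide syn elimination.

Reading the two sides against each other, the H1-O9 bond forms, the H1-C1 bond breaks, the C5-Se4 bond breaks, Se4-O9 drops to a single bond, and C1-C5 rises to a double bond.

The forecaster reasoned that C5-Se4 should be long and weak on a carbon with two methyl groups. It reasoned that an alkene with three substituents would ease the barrier as well. The forecaster expected the hydrogen transfer to O9 to be geometrically awkward. The forecaster judged that this cost would keep the step from being effortless. For the whole step, the forecaster reasoned that the new oxygen-hydrogen bond and carbon-carbon pi bond would outweigh the loss of the weak carbon-selenium bond and the carbon-hydrogen bond. It expected the electronic energy to go downhill overall.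

Each value in the next lines describes one and the same saddle point. Here the level is ωB97M-V/def2-TZVP//B3LYP-D3(BJ)/def2-SVP in the gas phase, energies are told in electronic energy and a barrier is measured from the reactant at its lowest located minimum, save where something else is named. The calculation finds a barrier that comes to 25.2 kcal/mol above the reactant at its lowest located minimum, in electronic energy at ωB97M-V/def2-TZVP//B3LYP-D3(BJ)/def2-SVP in the gas phase. The blind forecast of 21.0 kcal/mol for the barrier in electronic energy above the reactant at its lowest located minimum at ωB97M-V/def2-TZVP//B3LYP-D3(BJ)/def2-SVP in the gas phase came out 4.2 kcal/mol too low.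

Now we can walk through the kinds of energy. Zero-point energy is the vibrational energy that a molecule keeps even in its lowest vibrational state. With that term included, the step shows a barrier that comes to 22.1 kcal/mol above the reactant at its lowest located minimum, in electronic energy with zero-point energy at ωB97M-V/def2-TZVP//B3LYP-D3(BJ)/def2-SVP in the gas phase. Enthalpy brings a barrier that comes to 21.9 kcal/mol above the reactant at its lowest located minimum, in enthalpy at ωB97M-V/def2-TZVP//B3LYP-D3(BJ)/def2-SVP in the gas phase. Free energy comes next, with a barrier that comes to 22.2 kcal/mol above the reactant at its lowest located minimum, in free energy (harmonic, 1 atm) at ωB97M-V/def2-TZVP//B3LYP-D3(BJ)/def2-SVP in the gas phase. Treating the low modes after Grimme brings a barrier that comes to 22.2 kcal/mol above the reactant at its lowest located minimum, in free energy (low modes after Grimme, 1 atm) at ωB97M-V/def2-TZVP//B3LYP-D3(BJ)/def2-SVP in the gas phase. Changing the standard state gives a barrier that comes to 22.2 kcal/mol above the reactant at its lowest located minimum, in free energy (harmonic, 1 M) at ωB97M-V/def2-TZVP//B3LYP-D3(BJ)/def2-SVP in the gas phase. With both changes in place, the step shows a barrier that comes to 22.2 kcal/mol above the reactant at its lowest located minimum, in free energy (low modes after Grimme, 1 M) at ωB97M-V/def2-TZVP//B3LYP-D3(BJ)/def2-SVP in the gas phase.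

That leaves the question of where the step leads. The path ends with a reaction energy of -5.8 kcal/mol between the minima at the two ends of the path, in electronic energy at ωB97M-V/def2-TZVP//B3LYP-D3(BJ)/def2-SVP in the gas phase. The geometry method gives a reaction energy of -7.5 kcal/mol between the minima at the two ends of the path, in electronic energy at B3LYP-D3(BJ)/def2-SVP in the gas phase. Full separation gives a reaction energy of 3.3 kcal/mol between the separate, relaxed molecules of the two sides, in electronic energy at ωB97M-V/def2-TZVP//B3LYP-D3(BJ)/def2-SVP in the gas phase. The blind forecast of -8.0 kcal/mol for the reaction energy in electronic energy between the separate, relaxed molecules of the two sides at ωB97M-V/def2-TZVP//B3LYP-D3(BJ)/def2-SVP in the gas phase came out 11.3 kcal/mol too low.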